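How do I work out which end of this ylide bonds to which end of this alkyne, and how high is the barrier each way?

Let us begin with what the drawing gives us. One partner is `CC/[CH:8]=[N+:7](/C)[CH2-:3]`. Its central atom N7 carries a methyl group and a formal positive charge. On one side N7 is joined to C8, which bears one hydrogen and an ethyl group. On the other side it is joined to C3, a bare methylene end with the formal negative charge. The two ends of this ylide differ: one has a substituent and the other has none. The second partner is the alkyne `C1CC1[C:6]#[CH:2]`. Here C6 bears a cyclopropyl group and C2 bears a hydrogen, and this partner too has a substituted end and an unsubstituted end.

Each end of the ylide has to find one end of the alkyne, and that gives a fork. Either way, two new carbon-carbon bonds close a ring of five atoms holding C8, N7, C3 and the two alkyne carbons. On the path called substituted carbon at substituted carbon, C8-C6 and C3-C2 form, as drawn in `CC/[CH:8]=[N+:7](/C)[CH2-:3].C1CC1[C:6]#[CH:2]>>CC[C@@H:8]1[N:7](C)[CH2:3][CH:2]=[C:6]1C1CC1`, and the product is `CC[C@H:8]1[C:6](C2CC2)=[CH:2][CH2:3][N:7]1C`. In that ring the carbons bearing the ethyl and cyclopropyl groups are neighbours. On the path called substituted carbon at unsubstituted carbon, C8-C2 and C3-C6 form, as drawn in `CC/[CH:8]=[N+:7](/C)[CH2-:3].C1CC1[C:6]#[CH:2]>>CC[C@H:8]1[N:7](C)[CH2:3][C:6](C2CC2)=[CH:2]1`, and the product is `CC[C@@H:8]1[CH:2]=[C:6](C2CC2)[CH2:3][N:7]1C`. In that ring C2 stands between C8 and C6. In both products C8-N7 drops to a single bond, and a double bond joins C2 and C6 where the alkyne had a triple bond.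

Which pairing should come with the lower barrier? The forecaster reasoned that the ylide would give electrons and that the alkyne would take them. It reasoned that the ethyl group on C8 would push the amplitude of the ylide's filled orbital toward C3, and that C3 would be the more nucleophilic end. The forecaster reasoned that the cyclopropyl group on C6 would enlarge the empty orbital's coefficient at C2, which is probably mistaken, since a donor such as cyclopropyl usually pushes the filled orbital, not the empty one, toward the far carbon. It thought that large coefficient should pair with large coefficient, and that this pairing would join C3 to C2 and bring C8 to C6. The forecaster expected that the substituted carbon at substituted carbon path would have the lower barrier.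

Unless the sentence names something else, read every energy as electronic energy at ωB97M-V/def2-TZVP on geometries from B3LYP-D3(BJ)/def2-SVP in the gas phase and every barrier as measured from the separated molecules. On the two barriers: the blind forecast that the substituted carbon at substituted carbon path would have the lower barrier does not hold: the barrier in electronic energy above the separated molecules at ωB97M-V/def2-TZVP//B3LYP-D3(BJ)/def2-SVP in the gas phase on the substituted carbon at substituted carbon path, 2.9 kcal/mol, and that on the substituted carbon at unsubstituted carbon path, 3.0 kcal/mol, are about the same.

Set side by side, the barrier in electronic energy above the separated molecules at ωB97M-V/def2-TZVP//B3LYP-D3(BJ)/def2-SVP in the gas phase of the substituted carbon at unsubstituted carbon path and that of the substituted carbon at substituted carbon path lie 0.1 kcal/mol apart, which counts as about the same. For the two paths as a whole, the substituted carbon at substituted carbon path and the substituted carbon at unsubstituted carbon path lie too close to name a winner.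

Now the products, with their two different rings. The reaction energy in electronic energy between the separate, relaxed molecules of the two sides at ωB97M-V/def2-TZVP//B3LYP-D3(BJ)/def2-SVP in the gas phase on the substituted carbon at substituted carbon path, -85.5 kcal/mol, and that on the substituted carbon at unsubstituted carbon path, -85.4 kcal/mol, are about the same.

To follow the bonds into each transition state we need one convention: bond orders are Wiberg bond orders in the IAO basis, at B3LYP-D3(BJ)/def2-SVP. The reacting atoms form a ring of five atoms at each transition state. Take the path that joins C8 to C6. There, C8-C6 has covered 18% of the way to its product bond order at the transition state of the substituted carbon at substituted carbon path, and C3-C2 has covered 20% of the way to its product bond order. At the transition state of the substituted carbon at substituted carbon path, C3-C2 and C8-C6 are about equally far along.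

Now the path that joins C8 to C2, with its own pair of bonds. Here, C8-C2 has covered 19% of the way to its product bond order at the transition state of the substituted carbon at unsubstituted carbon path, and C3-C6 has covered 19% of the way to its product bond order. At the transition state of the substituted carbon at unsubstituted carbon path, C8-C2 and C3-C6 are about equally far along.

As for the position of the saddle points along the way, the transition state is early in both paths. Comparing the two saddle points directly, the two paths are about the same in the mean share of their change in bond order that the two forming bonds have made and the synchronicity, all at the transition state.

Asked a second way, the barrier in electronic energy above the separated molecules at B3LYP-D3(BJ)/def2-SVP in the gas phase on the substituted carbon at substituted carbon path, 0.1 kcal/mol, and that on the substituted carbon at unsubstituted carbon path, 0.3 kcal/mol, are about the same.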